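I start at the bond that turns, a single bond from a pyrazole nitrogen to a benzene carbon. Case A is `Brc1[c:4]([CH:1]2CC2)[n:5]([n:9]c1C(NCc1ccccc1OCC(F)(F)F)=O)-[c:3]1[cH:7]ccc[c:6]1[F:2]`, and its turning bond is N5-C3. Case B is `[CH3:18]C(C)([c:17]1cc(C(NC(CO)(C)C)=O)[n:15][n:13]1-[c:10]1[c:16](cc(c[cH:12]1)F)[F:11])C`, and its turning bond is N13-C10. In each the step is a rotation around the bond between two aromatic rings, through the plane. I see the same pair of rings in both drawings, each with an amide on the pyrazole. Both energies and geometries stem from a neural network potential named OrbMol v2. I walk around the axis of case A first. Of the four atoms beside the axis of case A, N9 is bare, C4 bears a branched alkyl carbon, C7 bears a hydrogen and C6 bears a fluorine. That branched carbon sits in a cyclopropyl ring and carries H1. Going through the plane brings C4 of case A past C7 and N9 past C6. Now I walk around the other axis. Next to the axis of case B, C17 bears a branched alkyl carbon, N15 is bare, C16 bears a fluorine and C12 bears a hydrogen. Here the branched carbon belongs to a tertiary butyl group, and H18 sits on a methyl of that group. In the flat form of case B C17 lines up with C12, and N15 with C16. The layout at the axis is alike in both, and the alkyl group is what differs. The potential aims to copy ωB97M-V in def2-TZVPD. Now I turn to the energies. Values are gas-phase electronic energy, measured from the starting form. I read a barrier of 9.6 kcal/mol for case A. Each barrier comes from one starting conformer only. I also note a barrier of 8.4 kcal/mol for the way back of case A, and the step of case A ends 1.2 kcal/mol above its start. I follow the ring planes next. The angle between the two ring planes of case A is about 55° in the starting form, 7° at the top of the barrier and about 65° in the final form. At the top of the barrier the dihedral angle C4-N5-C3-C6 of case A comes to -169°. Then I check the contacts on each edge. On the edge where C4 of case A faces C7, the closest contact at the top of the barrier is H1···H7 at 2.28 Å. Where N9 of case A passes C6, N9···F2 closes to 2.54 Å at the top of the barrier. I keep the angle at the axis and the axis bond for last. The angle C4-N5-C3 of case A reads 131° at the top of the barrier, against 128° in the starting form and 127° in the final form. N5-C3 of case A is 1.42 Å in the starting form, 1.43 Å at the top of the barrier and 1.42 Å in the final form. I run the same checks on the other molecule. I locate a saddle point 15.1 kcal/mol above the start for case B. The end minus the start of case B comes to 0.0 kcal/mol, and the two count as level. In the starting form the angle between the two ring planes of case B is about 90°, at the top of the barrier 0°, in the final form about 90°. The torsion C17-N13-C10-C16 of case B measures 180° at the top of the barrier. Where C17 of case B passes C12, H18···H12 closes to 1.88 Å at the top of the barrier. At the top of the barrier, where N15 of case B meets C16, N15···F11 is down to 2.51 Å. At the top of the barrier the angle C17-N13-C10 of case B comes to 134°; it is 130° in the starting form and 130° in the final form. N13-C10 of case B goes from 1.42 Å in the starting form to 1.43 Å at the top of the barrier and to 1.42 Å in the final form. Each molecule has a single computed transition state here, and others may exist. I put the two barriers side by side. Case A passes over a barrier 5.5 kcal/mol lower than that of case B. I look again at the rest of each drawing: the amide arms differ, case A carries a bromine on its pyrazole, and case B carries an extra fluorine on its benzene ring. These are different molecules, so a gap in barrier need not come from the axis alone.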